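Look at the drawing and ask which groups sit on the reacting atoms: `CC[C:4](C(=O)OC)=[N+:1]=[N-:7].N#C[C:8](C#N)=[CH2:9]>>CC[C@@:4]1(C(=O)OC)[N:1]=[N:7][C:8](C#N)(C#N)[CH2:9]1`. As drawn, from left to right, this step is a 1,3-dipolar cycloaddition of a diazo compound to an alkene.

What does C4 carry on the left? You find an ethyl group, a methyl ester group attached through its carbonyl carbon, and a double bond to N1. N1 bears a formal positive charge and is doubly bonded to the terminal nitrogen, N7, which bears a formal negative charge. And the alkene? Its two ends differ: C8 carries two cyano groups, C9 is a methylene end with two hydrogens, and a double bond joins C8 to C9.

Now the right-hand side. What has become of the two molecules? They are one molecule now, and it holds a ring of five atoms. Read it round: C4, N1, N7, C8, C9, and back to C4. Which bonds are new? Two bonds form: C4-C9 joins the diazo carbon to the methylene end, and N7-C8 joins the terminal nitrogen to the carbon bearing the cyano groups. What is gone? C4-N1 drops to a single bond, and C9-C8 drops to a single bond. N1 and N7 stand in the ring joined by a double bond, and neither bears a formal charge. C4 has four different groups on it, and the product is drawn as one of its two mirror-image forms.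

Each reaction energy is taken between the separate, relaxed molecules of the two sides; both levels are run on one set of geometries, from B3LYP-D3(BJ)/def2-SVP; the comparison is of electronic energies in the gas phase. This step's reaction energy reads -8.4 kcal/mol at B3LYP/def2-SVP and -17.9 kcal/mol at B3LYP-D3(BJ)/def2-SVP; that is a shift of -9.5 kcal/mol. In this class, with 719 steps counted, the shift has a median of -7.8 kcal/mol, eight of ten from -9.7 kcal/mol to -6.3 kcal/mol; this step is among those counted and lies inside that span. Given a further step of the class, the estimate of the reaction energy at B3LYP-D3(BJ)/def2-SVP is the value at B3LYP/def2-SVP less 7.8 kcal/mol, usually to within 1.9 kcal/mol, as far as that span reaches from the median; that margin is on the change of level alone. Worked on this step, -8.4 kcal/mol less 7.8 kcal/mol makes -16.2 kcal/mol, against -17.9 kcal/mol at B3LYP-D3(BJ)/def2-SVP, a gap of 1.7 kcal/mol, inside the margin.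

How often such an estimate holds was counted on some computed cases of the class; for further cases it may hold less often.

This step's reaction energy is better taken from ωB97M-V/def2-TZVP, which on the same geometries gives -25.0 kcal/mol.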